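I start with what is drawn. The two reactants are `C[C@H:3]1[CH:8]=[C:2]([Si](C)(C)C)[CH2:6][O:9][C:4]1=O` and `C[C@@H:3]1[CH:8]=[C:2](C(F)(F)F)[CH2:6][O:9][C:4]1=O`. Each is a six-membered lactone ring with a methyl group on C3. The ring carbon C2 carries the group that varies: trimethylsilyl in one member, trifluoromethyl in the other. C2 holds a double bond to C8 and a single bond to C6. C6 is bonded to the ring oxygen O9. C4 is the carbonyl carbon, bonded to C3 and O9.

Two bonds must break: C3-C4 and C6-O9. C4 leaves with both oxygens as carbon dioxide. The chain C6, C2, C8, C3 stays behind as a diene, `[CH2:6]=[C:2](/[CH:8]=[CH:3]\C)[Si](C)(C)C` or `[CH2:6]=[C:2](/[CH:8]=[CH:3]\C)C(F)(F)F`. C2-C6 rises to a double bond, C3-C8 rises to a double bond, C4-O9 rises to a double bond, and C8-C2 drops to a single bond. The group sits on C2, next to C6, and C6 is the carbon that gives up O9.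

Now the forecast. The forecaster pictured a transition state with allyl-cation-like character on C6, C2 and C8. The forecaster thought the trifluoromethyl group would deplete the alkene and raise the energy of such a state. The forecaster argued that the trimethylsilyl group would release electron density and tolerate the neighbouring positive charge. The forecaster concluded that the trimethylsilyl member would have the lower barrier. The forecaster expected a gap that was more than marginal, in the mistaken belief that the contrast between the groups would act directly on the charge-bearing carbon; the groups sit on the middle carbon, C2, and an allyl cation bears its charge on the end carbons, here C6 and C8.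

Unless something else is named, an energy here is an electronic energy at ωB97M-V/def2-TZVP on geometries from B3LYP-D3(BJ)/def2-SVP in the gas phase, and a barrier is counted from the reactant at its lowest located minimum. The blind forecast that the trimethylsilyl member would have the lower barrier holds: the barrier in electronic energy above the reactant at its lowest located minimum at ωB97M-V/def2-TZVP//B3LYP-D3(BJ)/def2-SVP in the gas phase for the trimethylsilyl member, 51.3 kcal/mol, is lower than that for the trifluoromethyl member, 52.5 kcal/mol. The size of the gap comes next: the blind forecast of 3.0 kcal/mol for the gap by which the trimethylsilyl member would lie below the other, both barriers taken in electronic energy above the reactant at its lowest located minimum at ωB97M-V/def2-TZVP//B3LYP-D3(BJ)/def2-SVP in the gas phase, came out 1.8 kcal/mol too large, which counts as a hit. In the calculation, the barrier in electronic energy above the reactant at its lowest located minimum at ωB97M-V/def2-TZVP//B3LYP-D3(BJ)/def2-SVP in the gas phase of the trimethylsilyl member lies 1.2 kcal/mol below that of the trifluoromethyl member.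

Now each transition state, one bond at a time. The group stands on C2, and C6 is its neighbour. The bond to ask about is C6-O9. In the optimised structures, C6-O9 at the transition state of the trimethylsilyl member, 2.19 Å, is longer than that bond at the transition state of the trifluoromethyl member, 2.10 Å. I move along the ring to C3, two bonds from C2. The next bond is C3-C4. The computed geometries give its length: C3-C4 at the transition state of the trifluoromethyl member, 1.84 Å, is longer than that bond at the transition state of the trimethylsilyl member, 1.80 Å.

I want to know how far each bond has come. The bond orders are of Wiberg's kind, in the IAO basis, at B3LYP-D3(BJ)/def2-SVP. C6-O9 is further along than C3-C4 at the transition state of the trifluoromethyl member. Then the other member: at the transition state of the trimethylsilyl member, C3-C4 is less advanced than C6-O9. The two members are about the same in the share of its change in bond order that C3-C4 has made and the share of its change in bond order that C6-O9 has made, all at the transition state. The transition state is central in both members.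

I turn to where the step ends: the diene and carbon dioxide. The calculation sets the two ends side by side: the reaction energy in electronic energy between the separate, relaxed molecules of the two sides at ωB97M-V/def2-TZVP//B3LYP-D3(BJ)/def2-SVP in the gas phase for the trifluoromethyl member, 2.3 kcal/mol, is lower than that for the trimethylsilyl member, 4.3 kcal/mol. One more pair of barriers remains: the barrier in electronic energy above the reactant at its lowest located minimum at B3LYP-D3(BJ)/def2-SVP in the gas phase for the trifluoromethyl member, 47.0 kcal/mol, is higher than that for the trimethylsilyl member, 45.1 kcal/mol.

Does the C6-O9 distance go along with the barrier here?

In this pair the lower barrier in electronic energy above the reactant at its lowest located minimum at ωB97M-V/def2-TZVP//B3LYP-D3(BJ)/def2-SVP in the gas phase goes with the longer C6-O9 distance at the transition state.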